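`CO/[CH:1]=[CH:5]\C.FC(F)(F)[C:6](=[O:8])[O:2][OH:3]>>CO[C@@H:1]1[C@H:5](C)[O:3]1.FC(F)(F)[C:6]([OH:8])=[O:2]`

`C/[CH:5]=[CH:1]\CO.FC(F)(F)[C:6](=[O:8])[O:2][OH:3]>>C[C@@H:5]1[C@H:1](CO)[O:3]1.FC(F)(F)[C:6]([OH:8])=[O:2]`

Taken from left to right as drawn, the one reaction is an epoxidation of an alkene by a peracid (the Prilezhaev reaction) and so is the other.

A single group separates the two drawings: the methoxy member has a methoxy group on C1, and the hydroxymethyl member has a hydroxymethyl group there. The left-hand side of each reaction holds two molecules: an alkene with its double bond between C1 and C5, and the peracid, in which C6 bears O8 by a double bond and O2 by a single bond, with O3 and H3 completing the chain. The right-hand side holds an epoxide, a three-membered ring, and a carboxylic acid. In both members the right-hand side has three bonds that are absent on the left: C5-O3 and C1-O3, which close the ring, and H3-O8 in the acid. O3-H3 and O3-O2 are gone. C5-C1 drops to a single bond, C6-O8 drops to a single bond, and O2-C6 rises to a double bond. The changed group stands on C1 on both sides, directly on an atom whose bonds change. In the methoxy member, the group's oxygen is bonded to C1. In the hydroxymethyl member, the group's methylene carbon is bonded to C1, and the hydroxyl oxygen is bonded to that carbon.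

Reactants and products keep the structures optimised at B3LYP-D3(BJ)/def2-SVP, at whichever level their energy is computed; what is compared throughout is the electronic reaction energy in the gas phase; one definition serves both members: right-hand side less left-hand side, taken between the separate, relaxed molecules of the two sides; lower means further towards the negative; at 1.0 kcal/mol or less apart, two reaction energies are too close to call.

The methoxy member has a reaction energy of -55.5 kcal/mol at B3LYP/def2-SVP, the hydroxymethyl member one of -54.5 kcal/mol; the two differ by 1.0 kcal/mol: too close to call.

At B3LYP-D3(BJ)/def2-SVP the methoxy member shows a reaction energy of -55.6 kcal/mol, the hydroxymethyl member one of -54.2 kcal/mol: the methoxy member is lower in reaction energy by 1.4 kcal/mol.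

Subtracting the methoxy member's reaction energy from the hydroxymethyl member's gives the energy of a formal exchange: the hydroxymethyl member's reaction forwards, the methoxy member's backwards.

From B3LYP/def2-SVP to B3LYP-D3(BJ)/def2-SVP, -0.1 kcal/mol is the shift of the methoxy member's reaction energy and +0.3 kcal/mol that of the hydroxymethyl member's: the difference goes from +1.0 kcal/mol to +1.4 kcal/mol, a change of 0.4 kcal/mol.

In this class, where 570 pairs of 412 reactions are counted, signs aside, the median is 0.1 kcal/mol for a reaction energy's shift and 0.1 kcal/mol for a difference's change, and 0.2 kcal/mol bounds the change in eight pairs out of ten; ranking is possible at B3LYP/def2-SVP for 315 pairs: at B3LYP-D3(BJ)/def2-SVP the ranking comes out the same in 309, opposite in none, too close to call in 6; this pair was itself counted.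

On a further pair from this class, carry the difference at B3LYP/def2-SVP over unchanged; eight times out of ten the difference at B3LYP-D3(BJ)/def2-SVP lies within 0.2 kcal/mol of that; the lower member stays the lower in 309 of 315 pairs that can be ranked; single reaction energies are shifted no more than differences in this class: 0.1 kcal/mol against 0.1 kcal/mol in the median; the counts compare one setting with the other and give no verdict on either level.

For this pair the rule is off by 0.4 kcal/mol, a miss outside the 0.2 kcal/mol that covers eight pairs in ten; at B3LYP/def2-SVP no lower member can be named, while at B3LYP-D3(BJ)/def2-SVP the methoxy member lies lower.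

How often such an estimate holds was counted on some computed cases of the class; for further cases it may hold less often.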